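`[H]/N=[C:1](\C)[CH2:8]/[C:4](N)=[CH:6]\N`

C1-C6 has to be made and C8-C1 has to be broken in `[H]/N=[C:1](\C)[CH2:8]/[C:4](N)=[CH:6]\N>>[H]/N=[C:1](\C)[CH:6](N)[C:4](N)=[CH2:8]`: what does this step change at its atoms, and how high is its barrier? The bonds that change in this step: a carbon-carbon bond forms, a carbon-carbon bond breaks, a carbon-carbon single bond becomes a double bond and a carbon-carbon double bond becomes a single bond; the members of its class, steps that start from one molecule, drawn from two public data sets and recomputed here, share this pattern. For the class it counts which bonds change and which of them share an atom, nothing else in the molecule; no member has more than 10 non-hydrogen atoms. The reactant is a neutral open chain of five carbon atoms, running from the methyl carbon through C1, C8 and C4 to C6, with three nitrogen atoms attached to it. C1 carries the methyl group and a double bond to a nitrogen that bears one hydrogen. Its third neighbour is C8, a methylene carbon that links it to C4. C4 bears an amino group and stands in a double bond to C6. C6 bears one hydrogen and a second amino group. The reacting carbons are C1, C8, C4 and C6, and at the saddle point these four form a ring of four atoms. In the step, C1-C6 forms and C8-C1 breaks, so C1 changes its carbon partner from C8 to C6. C8-C4 rises to a double bond and C4-C6 drops to a single bond. The product, `[H]/N=[C:1](\C)[CH:6](N)[C:4](=[CH2:8])N`, is an isomer of the reactant. New in it is a saturated C6, which joins C1 and C4 and bears the amino group and the hydrogen, and a terminal methylene carbon C8 on C4. Measured from the minimum at the reactant end of the path, the two barriers share one level, B3LYP-D3(BJ)/def2-SVP, which also gave geometries and harmonic frequencies; the gas counts as ideal, 1 atm, 298.15 K; in this class one molecule passes through the saddle point. To reach a free energy of activation the electronic barrier is corrected for zero-point energy, for thermal enthalpy and, through minus the temperature times its change, for entropy. This step has an electronic barrier of 73.2 kcal/mol; in free energy it stands at 71.4 kcal/mol: a correction of -1.8 kcal/mol. -2.1 kcal/mol is the median correction over 812 of the class's steps, and -3.8 kcal/mol to -0.1 kcal/mol holds four in five of them; the step told here lies inside that range. For a further step of the class: its electronic barrier less 2.1 kcal/mol, margin 2.0 kcal/mol: enough in at least four of five counted steps. Here: 73.2 kcal/mol less 2.1 kcal/mol leaves 71.1 kcal/mol, against 71.4 kcal/mol computed: 0.3 kcal/mol apart, inside the margin.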